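In `[CH:2]#[N+:6][S-:7].CC(=O)O[CH:5]=[C:8](C)C>>CC(=O)O[C@H:5]1[S:7][N:6]=[CH:2][C:8]1(C)C`, the alkene carbon C5 carries an acetoxy group and one hydrogen, and its neighbour C8 carries two methyl groups. In `[CH:2]#[N+:6][S-:7]`, C2 carries one hydrogen and stands at one end of a carbon-nitrogen-sulfur chain, N6 holds a formal positive charge, and S7 at the other end holds a formal negative charge. The two bonds that form are C2-C8 and S7-C5. C8-C5 drops to a single bond, and C2-N6 drops from a triple to a double bond. The product `CC(=O)O[C@H]1SN=CC1(C)C` holds a five-membered ring, with the acetoxy group on the ring carbon next to sulfur.

The step drawn here, read from left to right, is a 1,3-dipolar cycloaddition of a nitrile sulfide to an alkene.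

The forecaster reasoned that a high-energy dipole would need little activation. The two methyl groups on C8 were expected to add cost to forming C2-C8. The acetoxy group was expected to twist somewhat out of conjugation in the transition state. The forecaster reasoned that the instability of the dipole would put the cycloadduct below the reactants. It expected the lost conjugation between the acetoxy oxygen and the alkene to trim the gain.

Energies are given in electronic energy at ωB97M-V/def2-TZVP//B3LYP-D3(BJ)/def2-SVP in the gas phase, unless something else is named, and a barrier is counted from the separated molecules. The calculation gives an 11.0 kcal/mol barrier in electronic energy above the separated molecules at ωB97M-V/def2-TZVP//B3LYP-D3(BJ)/def2-SVP in the gas phase. The blind forecast of 11.0 kcal/mol for the barrier in electronic energy above the separated molecules at ωB97M-V/def2-TZVP//B3LYP-D3(BJ)/def2-SVP in the gas phase was exactly right, which counts as a hit.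

Zero-point energy is the vibrational energy that a molecule retains even in its lowest state. With that term included, the step has a 12.3 kcal/mol barrier in electronic energy with zero-point energy above the separated molecules at ωB97M-V/def2-TZVP//B3LYP-D3(BJ)/def2-SVP in the gas phase. Enthalpy brings an 11.4 kcal/mol barrier in enthalpy above the separated molecules at ωB97M-V/def2-TZVP//B3LYP-D3(BJ)/def2-SVP in the gas phase. In free energy the step shows a 23.7 kcal/mol barrier in free energy (harmonic, 1 atm) above the separated molecules at ωB97M-V/def2-TZVP//B3LYP-D3(BJ)/def2-SVP in the gas phase. A separate treatment of the low modes gives a 24.1 kcal/mol barrier in free energy (low modes after Grimme, 1 atm) above the separated molecules at ωB97M-V/def2-TZVP//B3LYP-D3(BJ)/def2-SVP in the gas phase. A change of standard state brings a 21.8 kcal/mol barrier in free energy (harmonic, 1 M) above the separated molecules at ωB97M-V/def2-TZVP//B3LYP-D3(BJ)/def2-SVP in the gas phase for the harmonic treatment and a 22.2 kcal/mol barrier in free energy (low modes after Grimme, 1 M) above the separated molecules at ωB97M-V/def2-TZVP//B3LYP-D3(BJ)/def2-SVP in the gas phase for the low-mode treatment.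

Other levels on the same geometries come next. With the saddle point and the minima on both sides kept as optimised at B3LYP-D3(BJ)/def2-SVP, the barrier in electronic energy above the separated molecules in the gas phase comes to 6.0 kcal/mol at B3LYP-D3(BJ)/def2-SVP, 14.2 kcal/mol at B3LYP/6-31G(d), 10.0 kcal/mol at M06-2X/6-31G(d), 11.6 kcal/mol at ωB97X-D/6-311+G(d,p) and 11.0 kcal/mol at ωB97M-V/def2-TZVP. Each of these levels can also be set beside the level of the geometries. Set against B3LYP-D3(BJ)/def2-SVP, B3LYP/6-31G(d)//B3LYP-D3(BJ)/def2-SVP raises the barrier, counted from the separated molecules, by 8.2 kcal/mol, both in electronic energy in the gas phase. In the same comparison, set against B3LYP-D3(BJ)/def2-SVP, M06-2X/6-31G(d)//B3LYP-D3(BJ)/def2-SVP raises the barrier, counted from the separated molecules, by 4.0 kcal/mol, both in electronic energy in the gas phase. Likewise, set against B3LYP-D3(BJ)/def2-SVP, ωB97X-D/6-311+G(d,p)//B3LYP-D3(BJ)/def2-SVP raises the barrier, counted from the separated molecules, by 5.6 kcal/mol, both in electronic energy in the gas phase.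

Solvent models come last. Going from the gas phase to a conductor-like polarizable continuum model of acetonitrile at B3LYP-D3(BJ)/def2-SVP, in electronic energy, raises the barrier, counted from the separated molecules, by 2.2 kcal/mol, and going from the gas phase to the SMD (solvation model based on density) continuum model of acetonitrile at B3LYP-D3(BJ)/def2-SVP, in electronic energy, raises the barrier, counted from the separated molecules, by 1.9 kcal/mol. For the other solvent, going from the gas phase to a conductor-like polarizable continuum model of toluene at B3LYP-D3(BJ)/def2-SVP, in electronic energy, raises the barrier, counted from the separated molecules, by 1.2 kcal/mol, and going from the gas phase to the SMD (solvation model based on density) continuum model of toluene at B3LYP-D3(BJ)/def2-SVP, in electronic energy, raises the barrier, counted from the separated molecules, by 1.4 kcal/mol.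

The path ends with a reaction energy in electronic energy between the minima at the two ends of the path at ωB97M-V/def2-TZVP//B3LYP-D3(BJ)/def2-SVP in the gas phase that comes to -48.3 kcal/mol. The geometry's own level shows a reaction energy in electronic energy between the minima at the two ends of the path at B3LYP-D3(BJ)/def2-SVP in the gas phase that comes to -37.8 kcal/mol. The separated molecules show a reaction energy in electronic energy between the separate, relaxed molecules of the two sides at ωB97M-V/def2-TZVP//B3LYP-D3(BJ)/def2-SVP in the gas phase that comes to -53.0 kcal/mol. The blind forecast of -42.0 kcal/mol for the reaction energy in electronic energy between the separate, relaxed molecules of the two sides at ωB97M-V/def2-TZVP//B3LYP-D3(BJ)/def2-SVP in the gas phase was 11.0 kcal/mol too high.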